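In `CCC[C:3]#[N+:8][S-:7].C[C:2]#[C:1]c1ncco1>>CCC[c:3]1[n:8][s:7][c:1](-c2ncco2)[c:2]1C` two bonds have to be made, C3-C2 and S7-C1, and none has to be broken. C3 carries the propyl chain and C2 carries the methyl group, so the new C3-C2 bond joins those two carbons. The new S7-C1 bond ties the terminal sulfur to the alkyne carbon that bears the ring of oxygen and nitrogen. C3-N8 and C2-C1, drawn as triple bonds on the left, stand in the new ring on the right. C3, N8, S7, C1 and C2 make up that ring of the product.

The step drawn here, read from left to right, is a 1,3-dipolar cycloaddition of a nitrile sulfide to an alkyne.

Where was the saddle point of this step found? The saddle point and the minima on both sides were optimised at B3LYP-D3(BJ)/def2-SVP, and every other level is a single point on those geometries.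

Two questions are open. How high is the barrier at each level, and what separates the two ends of the path? Energies are given in electronic energy at B3LYP-D3(BJ)/def2-SVP in the gas phase, unless something else is named, and a barrier is counted from the complex of the two partners.

Start with the barrier. The optimisation's own level has a barrier of 19.8 kcal/mol in electronic energy above the complex of the two partners at B3LYP-D3(BJ)/def2-SVP in the gas phase. Keeping the basis set of the optimisation, the calculation arrives at a barrier of 23.0 kcal/mol in electronic energy above the complex of the two partners at B3LYP/def2-SVP//B3LYP-D3(BJ)/def2-SVP in the gas phase. A second functional on that basis set brings a barrier of 19.2 kcal/mol in electronic energy above the complex of the two partners at PBE0-D3(BJ)/def2-SVP//B3LYP-D3(BJ)/def2-SVP in the gas phase. The next two levels share another basis set. The first of them yields a barrier of 22.1 kcal/mol in electronic energy above the complex of the two partners at M06-2X/6-311+G(d,p)//B3LYP-D3(BJ)/def2-SVP in the gas phase. The second yields a barrier of 24.2 kcal/mol in electronic energy above the complex of the two partners at ωB97X-D/6-311+G(d,p)//B3LYP-D3(BJ)/def2-SVP in the gas phase.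

What about the two ends of the path, in the same order of levels? The optimisation's own level has a -67.5 kcal/mol reaction energy in electronic energy between the minima at the two ends of the path at B3LYP-D3(BJ)/def2-SVP in the gas phase. Next on the list comes a -63.0 kcal/mol reaction energy in electronic energy between the minima at the two ends of the path at B3LYP/def2-SVP//B3LYP-D3(BJ)/def2-SVP in the gas phase. The second functional on that basis set brings a -77.7 kcal/mol reaction energy in electronic energy between the minima at the two ends of the path at PBE0-D3(BJ)/def2-SVP//B3LYP-D3(BJ)/def2-SVP in the gas phase. On the other basis set there is a -67.9 kcal/mol reaction energy in electronic energy between the minima at the two ends of the path at M06-2X/6-311+G(d,p)//B3LYP-D3(BJ)/def2-SVP in the gas phase. The final level has a -70.5 kcal/mol reaction energy in electronic energy between the minima at the two ends of the path at ωB97X-D/6-311+G(d,p)//B3LYP-D3(BJ)/def2-SVP in the gas phase.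

Set against the optimisation's own level, how far does each barrier stand from it, and in which direction? Beginning again on the basis set of the optimisation, in electronic energy in the gas phase, the change from B3LYP-D3(BJ)/def2-SVP to B3LYP/def2-SVP//B3LYP-D3(BJ)/def2-SVP raises the barrier, counted from the complex of the two partners, by 3.2 kcal/mol. With the second functional on that basis set, in electronic energy in the gas phase, the change from B3LYP-D3(BJ)/def2-SVP to PBE0-D3(BJ)/def2-SVP//B3LYP-D3(BJ)/def2-SVP moves the barrier, counted from the complex of the two partners, by 0.6 kcal/mol, which counts as about the same. On the other basis set, in electronic energy in the gas phase, the change from B3LYP-D3(BJ)/def2-SVP to M06-2X/6-311+G(d,p)//B3LYP-D3(BJ)/def2-SVP raises the barrier, counted from the complex of the two partners, by 2.3 kcal/mol. And for the final level, in electronic energy in the gas phase, the change from B3LYP-D3(BJ)/def2-SVP to ωB97X-D/6-311+G(d,p)//B3LYP-D3(BJ)/def2-SVP raises the barrier, counted from the complex of the two partners, by 4.4 kcal/mol.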